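`[BH3-:9][NH3+:6].C1CC([N:2]=[CH2:4])C1`

Reading the groups off the drawing: N2 of the imine carries a four-membered cyclobutyl ring and C4 is a bare methylene end, while in the amine borane B9 and N6 are bonded to each other and each holds three hydrogens: `[BH3-:9][NH3+:6].C1CC([N:2]=[CH2:4])C1>>[BH2:9][NH2:6].C1CC([NH:2][CH3:4])C1`. The step drawn here, read from left to right, is a transfer of two hydrogens from an amine borane to an imine. Note to self on the amine borane: B9 has a formal minus charge and N6 a formal plus charge, with H9 on boron and H6 on nitrogen. The imine has no formal charges. H6 passes from N6 to N2: H6-N6 breaks, H6-N2 forms. H9 passes from B9 to C4: B9-H9 breaks, H9-C4 forms. C4-N2 drops to a single bond. On the right, C4 is a methyl group on the amine nitrogen N2, which now bears the former H6. B9 and N6 end up with two hydrogens each, and neither has a formal charge. The structures are the gas-phase ones throughout, and a solvent model is laid on them in single-point calculations; every barrier is taken from the separated molecules; one level serves throughout, B3LYP-D3(BJ)/def2-SVP, and the energies are electronic. This step's barrier stands at 4.6 kcal/mol in the gas phase and at 9.8 kcal/mol in a conductor-like polarizable continuum model of toluene: the change of medium shifts the barrier by +5.2 kcal/mol. Among the steps counted for the class, 117 in all, the median of the shifts is +5.2 kcal/mol, and +3.7 kcal/mol to +6.1 kcal/mol is the span of eight in ten; this step is one of the counted; it lies within that span. When a further step of the class is taken up, to get the barrier in the conductor-like model of toluene, add 5.2 kcal/mol to the one in the gas phase; the margin that goes with the estimate is 1.5 kcal/mol (so far does the span reach from its median); the margin speaks of the shift alone and leaves open whether the continuum model is right. Put to this step, the rule gives 4.6 kcal/mol plus 5.2 kcal/mol, or 9.8 kcal/mol: to the tenth the barrier computed in the conductor-like model of toluene; the barrier in the gas phase, left as it is, lies 5.2 kcal/mol from the value computed in the conductor-like model of toluene. B3LYP-D3(BJ)/def2-SVP puts this step's gas-phase barrier too low: on the same geometries ωB97M-V/def2-TZVP gives 12.6 kcal/mol.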